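`c1n[cH:8][c:3](-[c:10]2[c:5]3c(ncnc3n(C(C)(C)C)[cH:6]2)[NH2:9])[c:7]2[cH:4]cccc12`

On the board we have a pyrrole fused to a pyrimidine, and a single bond runs from pyrrole carbon C10 to carbon C3 on the pyridine ring of an isoquinoline: `c1n[cH:8][c:3](-[c:10]2[c:5]3c(ncnc3n(C(C)(C)C)[cH:6]2)[NH2:9])[c:7]2[cH:4]cccc12`. A tert-butyl group sits on the pyrrole nitrogen bonded to C6, and an amino group sits on the pyrimidine carbon bonded to C5. Our moving part is the bond C3-C10, with each ring system turning about it. The motion is a rotation around the bond linking two aromatic rings, through the plane. Next to the axis, C5 belongs to a fused ring, C6 bears a hydrogen, C7 belongs to a fused ring and C8 bears a hydrogen. We also name four hydrogens after the atoms that bear them: H6 on the pyrrole, H8 on the pyridine ring, H4 on the benzene ring of the isoquinoline and H9 on the amino nitrogen. Both geometries and energies were produced by a neural network potential, OrbMol v2.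

The forecaster reasoned that conjugation across the bond favoured flatness, while each side brought a crowding partner: the peri hydrogen H4 on the isoquinoline and the amino group beside C5 on the other side. The forecaster took the flat form pairing H4 with H6 and H8 with the amino group as the easier passage, and judged the opposite pairing, with H4 against the amino group, far worse. The meeting of H4 and H6 seemed somewhat relieved by the outward splay of the exocyclic bonds on the pyrrole ring, and H8 against the amino nitrogen and H9 seemed the harder contact. Tilting and pyramidalizing of the amino group, opening of bond angles and buckling of the rings promised to keep the barrier moderate, and the distant tert-butyl group was given no direct part. At the start the forecaster pictured the rings well twisted, with H9 leaning toward the isoquinoline pi face in a weak attraction that was lost at the flat point. Recovered conjugation was judged to offset only a little of the strain.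

Now we read the calculated path edge by edge, from the starting form over the top and down to the final form. Which edge meets which as the rings pass? At the top of the barrier C7 faces C6 and C8 faces C5. How far do the rings turn? The twist of one ring against the other is about 65° in the starting form, 9° at the top of the barrier and about 60° in the final form. The guess of 62° for the twist at the start was about 3° too narrow. What happens at the hinge itself? C3-C10 stays at 1.48 Å throughout. At the top of the barrier the angle C3-C10-C5 comes to 131°; it is 128° in the starting form and 128° in the final form. Which hydrogens meet on the two edges? At the top of the barrier, where C7 meets C6, H4···H6 is down to 1.85 Å, and where C8 passes C5, H8···H9 closes to 1.83 Å at the top of the barrier. What does the passage cost?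

Values are gas-phase electronic energy, counted from the starting minimum, if nothing else is said. The path climbs over a barrier of 15.0 kcal/mol in electronic energy, and we also write down a barrier of 17.0 kcal/mol in free energy at 298 K, low modes after Grimme. The path was traced from one starting conformer. The guess of 11.0 kcal/mol for the barrier in electronic energy ended up 4.0 kcal/mol too low. The potential was trained to match ωB97M-V/def2-TZVPD. How do the two ends of the path compare? The end minus the start comes to 0.1 kcal/mol in electronic energy, and the two count as level. In free energy at 298 K, the end minus the start is 0.2 kcal/mol. We have one route around the bond on the board. The passage with C7 facing C5 was not computed.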